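`C=[CH:1]/[O+:7]=[C:4](/C)[NH:9][O-:5]>>C=[CH:1][O:5][NH:9][C:4](C)=[O:7]` is the reaction as drawn. Of the nitrogen, the two oxygens and the two carbons that make up the reacting chain, whose charge changes most toward the negative side on the way to the transition state?

The starting material `C=[CH:1]/[O+:7]=[C:4](/C)[NH:9][O-:5]` is drawn with a vinyl group on a positively charged oxygen, which is double-bonded to a carbon bearing a methyl group and a nitrogen with a negatively charged oxygen on it. The product `C=[CH:1][O:5][NH:9][C:4](C)=[O:7]` is an acetamide whose nitrogen holds a vinyloxy group. C1-O5 forms and C1-O7 breaks; the reacting atoms make a ring of five at the transition state.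

In e, and in the order reactant end of the path, transition state, product end, the labelled atoms bear these IAO charges, at B3LYP-D3(BJ)/def2-SVP: O5 -0.50, -0.40, -0.23; C1 0.07, 0.14, 0.08; O7 -0.29, -0.35, -0.45; N9 0.11, -0.04, -0.18; C4 0.24, 0.35, 0.43. N9 is the nitrogen that keeps its hydrogen throughout, placed between the methyl-bearing carbon and the terminal oxygen, and the largest shift toward negative charge among the labelled atoms on the way to the transition state is N9's: 0.15 e. Its two neighbours in the drawing are C4, the carbon with the methyl group, and O5, the oxygen drawn with the negative formal charge; the two largest shifts toward positive charge among the labelled atoms on the way to the transition state are C4's and O5's: 0.11 e and 0.10 e. Of the whole shift in charge on the labelled atoms about half lies before the transition state.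

The Wiberg bond orders (IAO basis, at B3LYP-D3(BJ)/def2-SVP) of the bonds that change, again at the reactant end of the path, the transition state and the product end: C1-O5 0.01, 0.52, 1.03; C1-O7 1.01, 0.58, 0.00; N9-O5 1.28, 1.08, 0.98; C4-O7 1.04, 1.34, 1.77; N9-C4 1.47, 1.37, 1.13. Over the bonds that form or break (C1-O5 and C1-O7), and not over those that only change their order, the synchronicity at the transition state comes to 0.92; at 1 all of them would have gone through the same share of their change in bond order. Added up over the changing bonds that end at one atom, the Wiberg orders at the reactant end of the path, at the transition state and at the product end come to: N9 (N9-O5 and N9-C4): 2.75, 2.45, 2.11, at the transition state neither lowest nor highest by as much as 0.10; C4 (C4-O7 and N9-C4): 2.51, 2.71, 2.90, at the transition state neither lowest nor highest by as much as 0.10; O5 (C1-O5 and N9-O5): 1.29, 1.60, 2.01, at the transition state neither lowest nor highest by as much as 0.10. For the passage of the vinyl carbon C1 from one oxygen to the other, the calculation gives a 23.9 kcal/mol barrier in electronic energy above the minimum at the reactant end of the path at ωB97M-V/def2-TZVP//B3LYP-D3(BJ)/def2-SVP in the gas phase.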